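`C1CC[CH:3]=[N+:8]([O-:2])C1.CO[C:9]#[C:1]C`

You have two bonds to make in this reaction, C3-C1 and O2-C9, so write it out and keep the labels in view: `C1CC[CH:3]=[N+:8]([O-:2])C1.CO[C:9]#[C:1]C>>CO[C:9]1=[C:1](C)[C@H:3]2CCCC[N:8]2[O:2]1`. As drawn, from left to right, this step is a 1,3-dipolar cycloaddition of a nitrone to an alkyne.

Start on the left with `C1CC[CH:3]=[N+:8]([O-:2])C1`. It is a ring of six atoms with one nitrogen in it, N8. That nitrogen is drawn with a plus sign, and it holds O2, drawn with a minus sign. N8 also has a double bond to C3, and C3 bears one hydrogen. Now take the partner, `CO[C:9]#[C:1]C`. Here you see an open chain with a triple bond between C1 and C9. C9 bears the methoxy group and C1 bears the methyl group. Then go to the right-hand side, `CO[C:9]1=[C:1](C)[C@H:3]2CCCC[N:8]2[O:2]1`. Trace the new ring with your finger: O2, C9, C1, C3, N8, and back to O2. That makes five atoms, and the ring shares the bond between C3 and N8 with the old ring of six. Read the drawing bond by bond and you find that C3-N8 drops to a single bond, while C1-C9 is triple on the left and double on the right. The methoxy group stays on C9 and the methyl group stays on C1, so O2 ends up on the carbon with the methoxy group, and C3 on the carbon with the methyl group.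

You need two conventions before we walk along the path. For the energies, barriers are counted from the complex of the two partners; unless something else is named they are given in electronic energy, in the gas phase, at B3LYP-D3(BJ)/def2-SVP. For the bonds, by bond order is meant the Wiberg bond order in the IAO basis, by charge the IAO charge.

Put your eye on the pair C3 and C1 and on the pair O2 and C9: the point at 24% of the stretch of the path in which the bonds change has an electronic energy at B3LYP-D3(BJ)/def2-SVP in the gas phase of 15.8 kcal/mol above the complex of the two partners, with 2.45 Å for C3-C1 (bond order 0.15), 2.30 Å for O2-C9 (0.15).

Where does the transition state lie? 40% of the stretch of the path in which the bonds change lies before the transition state. How far have the bond changes come there? Judged by how far the bond changes have come at the transition state, 30% on average (under 40% early, over 60% late), the transition state is early; the per cent of the stretch says where it lies on the way, which is another measure. Along the path the bonds change in one stage. The reacting atoms C3, C1, C9, O2 and N8 form a ring of five atoms at the transition state.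

How high is the climb to it? The calculation gives an 18.5 kcal/mol barrier above the complex of the two partners, in electronic energy at B3LYP-D3(BJ)/def2-SVP in the gas phase. Right beside it stands a 20.6 kcal/mol barrier above the complex of the two partners, in electronic energy at ωB97M-V/def2-TZVP//B3LYP-D3(BJ)/def2-SVP in the gas phase.

Now come back to C3-C1 and O2-C9, the two new bonds: the point at 97% of the stretch of the path in which the bonds change has an electronic energy at B3LYP-D3(BJ)/def2-SVP in the gas phase of 26.6 kcal/mol below the complex of the two partners, with 1.60 Å for C3-C1 (bond order 0.94), 1.46 Å for O2-C9 (0.94). The path goes on beyond the point at 97% of that stretch: the energy there is still 16.7 kcal/mol above the minimum at the product end of the path. For the whole step, the computed result is a -43.3 kcal/mol reaction energy between the minima at the two ends of the path, in electronic energy at B3LYP-D3(BJ)/def2-SVP in the gas phase.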